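I look at the drawing first: `CC(=O)c1ccc([N+:2](=[CH2:10])[CH-:9]/[CH:4]=[CH:8]\[CH3:5])cc1>>CC(=O)c1ccc([N:2]([CH3:10])/[CH:9]=[CH:4]\[CH:8]=[CH2:5])cc1`. N2 carries a benzene ring with an acetyl group para to it, the methylene carbon C10 and the carbon C9. N2 bears the formal positive charge and C9 the formal negative charge. From C9 the chain runs to C4, C4 is double-bonded to C8, and C8 bears the methyl carbon C5. H5 sits on C5 on the left and on C10 on the right. I commit to the bookkeeping now. H5-C5 breaks and H5-C10 forms. In the drawing, N2-C10 drops to a single bond and C8-C4 drops to a single bond. C4-C9 rises to a double bond and C5-C8 rises to a double bond.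

The step drawn here, read from left to right, is a [1,6] shift of hydrogen from a methyl group, cis to the dipole on the far carbon of the vinyl group, to the methylene end of a vinyl azomethine ylide, giving an N-methyl-1-aminodiene.

One saddle point lies between these two structures. How high is it? Which number do I call its barrier? What happens to that number when I change the kind of energy, the method or the medium? I need a starting convention. The level is ωB97M-V/def2-TZVP//B3LYP-D3(BJ)/def2-SVP in the gas phase, the energies are given in electronic energy and a barrier is counted from the reactant at its lowest located minimum, unless something else is named.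

I begin with the bare electronic energy. The calculation gives a barrier of 8.9 kcal/mol at ωB97M-V/def2-TZVP//B3LYP-D3(BJ)/def2-SVP in the gas phase, in electronic energy, above the reactant at its lowest located minimum.

Now I go through the kinds of energy, one at a time. With zero-point energy included, I have a barrier of 7.5 kcal/mol at ωB97M-V/def2-TZVP//B3LYP-D3(BJ)/def2-SVP in the gas phase, in electronic energy with zero-point energy, above the reactant at its lowest located minimum.

Enthalpy is next, and I write down a barrier of 6.6 kcal/mol at ωB97M-V/def2-TZVP//B3LYP-D3(BJ)/def2-SVP in the gas phase, in enthalpy, above the reactant at its lowest located minimum.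

Next comes the quantity that enters the rate constant of the step.

I take the harmonic treatment and find a barrier of 8.8 kcal/mol at ωB97M-V/def2-TZVP//B3LYP-D3(BJ)/def2-SVP in the gas phase, in free energy (harmonic, 1 atm), above the reactant at its lowest located minimum.

Now the low modes. Treating them after Grimme, I arrive at a barrier of 8.6 kcal/mol at ωB97M-V/def2-TZVP//B3LYP-D3(BJ)/def2-SVP in the gas phase, in free energy (low modes after Grimme, 1 atm), above the reactant at its lowest located minimum.

The standard state remains. With the Grimme treatment I note a barrier of 8.6 kcal/mol at ωB97M-V/def2-TZVP//B3LYP-D3(BJ)/def2-SVP in the gas phase, in free energy (low modes after Grimme, 1 M), above the reactant at its lowest located minimum.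

Next I keep the structures and swap the method. One set of structures, the saddle point and the minima on both sides as optimised at B3LYP-D3(BJ)/def2-SVP, gives a barrier in electronic energy above the reactant at its lowest located minimum in the gas phase of 7.5 kcal/mol at B3LYP-D3(BJ)/def2-SVP, 7.9 kcal/mol at B3LYP-D3(BJ)/6-31G(d), 9.3 kcal/mol at B3LYP-D3(BJ)/def2-TZVP, 8.6 kcal/mol at ωB97X-D/def2-TZVP and 8.9 kcal/mol at ωB97M-V/def2-TZVP.

I pick out one move on its own: going from B3LYP-D3(BJ)/def2-SVP to B3LYP-D3(BJ)/def2-TZVP//B3LYP-D3(BJ)/def2-SVP, in electronic energy in the gas phase, raises the barrier, counted from the reactant at its lowest located minimum, by 1.8 kcal/mol.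

The medium is the last thing I vary. I begin with one solvent. The barrier, counted from the reactant at its lowest located minimum, moves by 0.3 kcal/mol on the way from the gas phase into the SMD (solvation model based on density) continuum model of acetonitrile, at B3LYP-D3(BJ)/def2-SVP, in electronic energy: the two values count as about the same. Then I turn to the other solvent. The barrier, counted from the reactant at its lowest located minimum, moves by 0.2 kcal/mol on the way from the gas phase into the SMD (solvation model based on density) continuum model of toluene, at B3LYP-D3(BJ)/def2-SVP, in electronic energy: the two values count as about the same.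

Where does the step lead?

The step has a reaction energy of -31.6 kcal/mol at ωB97M-V/def2-TZVP//B3LYP-D3(BJ)/def2-SVP in the gas phase, in electronic energy, between the minima at the two ends of the path.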